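Student: If a paper quotes one barrier for this cycloaddition, how high is that barrier at other levels of theory?

Tutor: Start with the structures. The diene is `Cl[c:2]1o[cH:5][cH:4][cH:7]1`, a five-membered ring with one oxygen. C2 carries the chlorine and is bonded to the ring oxygen; C5, on the other side of that oxygen, carries a hydrogen. C7 and C4 lie between them. The partner is `O=C[CH:1]=[CH2:6]`: C1 bears the aldehyde group, and C6 is the methylene end.

Now compare with the product, `O=C[C@H:1]1[C@@:2]2(Cl)O[C@H:5]([CH:4]=[CH:7]2)[CH2:6]1`. C2-C1 forms and C5-C6 forms, which puts the chlorine-bearing carbon next to the carbon with the aldehyde group. C2-C7 drops to a single bond, C4-C5 drops to a single bond, and C1-C6 drops to a single bond, while C7-C4 rises to a double bond. The ring oxygen ends up as a bridge between C2 and C5.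

At the saddle point the reacting atoms form a ring of six atoms; its shape is exo, with the aldehyde partner s-cis. This saddle point and the minima on both sides were optimised at B3LYP-D3(BJ)/def2-SVP in the gas phase, and every other level is a single point on those geometries.

What is open, then? How high is the climb at the geometry's own level? What does each of the other two levels give for it? And how many kilocalories separate each of them from the geometry's own level?

A word on conventions before any energy: energies are given in electronic energy at B3LYP-D3(BJ)/def2-SVP in the gas phase, unless something else is named, and a barrier is counted from the separated molecules.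

For the climb from the two separated molecules to the saddle point, the calculation finds that the barrier in electronic energy above the separated molecules in the gas phase, always with the saddle point and the minima on both sides as optimised at B3LYP-D3(BJ)/def2-SVP, comes to 14.6 kcal/mol at B3LYP-D3(BJ)/def2-SVP, 11.3 kcal/mol at PBE0-D3(BJ)/def2-SVP and 21.5 kcal/mol at ωB97X-D/def2-TZVP.

The reaction energies come next. At the geometry's own level the product side lies at a reaction energy of -10.8 kcal/mol in electronic energy between the separate, relaxed molecules of the two sides at B3LYP-D3(BJ)/def2-SVP in the gas phase. The second level yields a reaction energy of -19.7 kcal/mol in electronic energy between the separate, relaxed molecules of the two sides at PBE0-D3(BJ)/def2-SVP//B3LYP-D3(BJ)/def2-SVP in the gas phase. The third level has a reaction energy of -11.8 kcal/mol in electronic energy between the separate, relaxed molecules of the two sides at ωB97X-D/def2-TZVP//B3LYP-D3(BJ)/def2-SVP in the gas phase.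

Now the shifts in the barrier, in the same order of levels. Set against B3LYP-D3(BJ)/def2-SVP, PBE0-D3(BJ)/def2-SVP//B3LYP-D3(BJ)/def2-SVP lowers the barrier, counted from the separated molecules, by 3.3 kcal/mol, both in electronic energy in the gas phase. Set against B3LYP-D3(BJ)/def2-SVP, ωB97X-D/def2-TZVP//B3LYP-D3(BJ)/def2-SVP raises the barrier, counted from the separated molecules, by 6.9 kcal/mol, both in electronic energy in the gas phase.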